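The forecaster could see the two structures, the bonds that were to change, the level, the medium and what was asked. It could see no number of the calculation.

The reaction as drawn is `C=C[N:8]=[N+:7]=[N-:1].CC(=O)OC[C:4]#[C:9]C>>C=C[n:8]1[n:7][n:1][c:9](C)[c:4]1COC(C)=O`. As drawn, from left to right, this step is a 1,3-dipolar cycloaddition of an azide to an alkyne. Partner A is `C=C[N:8]=[N+:7]=[N-:1]`, which bears N1, N7 and N8, and partner B is `C[C:9]#[C:4]COC(C)=O`, which bears C4 and C9. In partner A, N1 is the terminal nitrogen and N8 carries the vinyl group, while N7 sits between them. In partner B, C4 carries the acetoxymethyl group and C9 the methyl group, and these two carbons share the triple bond. Two bonds form, N8-C4 and N1-C9. The product has a five-membered ring.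

How high should the barrier be? The forecaster judged that neither partner was strongly activated. It reasoned that the barrier would be set mainly by the distortion needed to bend the azide and the alkyne toward the ring. An unactivated pairing of this kind should be slow. The forecaster concluded with a figure for the climb above the complex of the two partners.

How should the two new bonds stand at the saddle point? The forecaster mistook N1 for the more nucleophilic end of the dipole, which in an azide is the substituted nitrogen, here N8. It judged that C9 was the more open alkyne carbon. N1-C9 should therefore be somewhat more advanced and the shorter of the two. N8-C4 should lag slightly, since the vinyl-bearing nitrogen would meet the carbon with the acetoxymethyl group.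

What should the transition state look like as a whole? The forecaster expected both distances to lie above the final ring bonds and inside van der Waals contact. It concluded that the transition state would be central.

What does the calculation locate between the two ends of the path? The saddle point has a single imaginary frequency of 360i cm-1, and along the path the bonds change in one stage.

How long are the forming bonds there? The computed structure has an N8-C4 distance of 2.23 Å at the transition state. The forecast of 2.30 Å for N8-C4 proved 0.07 Å too long, which counts as a hit. The other forming bond shows an N1-C9 distance of 2.12 Å. The forecast of 2.15 Å for N1-C9 proved 0.03 Å too long, which counts as a hit. The finished ring supplies the yardstick for both, with an N8-C4 distance of 1.37 Å at the product end of the path and an N1-C9 distance of 1.36 Å.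

What does the climb cost? Unless something else is named, barriers are counted from the complex of the two partners and given in electronic energy, in the gas phase, at ωB97M-V/def2-TZVP//B3LYP-D3(BJ)/def2-SVP. Pulling each partner into its saddle-point shape has a price, and the electronic distortion energy of partner B at B3LYP-D3(BJ)/def2-SVP in the gas phase, 9.0 kcal/mol, is smaller than that of partner A, 19.8 kcal/mol. Set against that price stands an electronic interaction energy of -14.5 kcal/mol between the two distorted partners at the transition state at B3LYP-D3(BJ)/def2-SVP in the gas phase. Among the frontier orbitals, the gap from the HOMO of partner B to the LUMO of partner A at B3LYP-D3(BJ)/def2-SVP, 6.0 eV, is smaller than the gap from the HOMO of partner A to the LUMO of partner B at B3LYP-D3(BJ)/def2-SVP, 6.9 eV. Level after level on the same structures (the saddle point and the minima on both sides, from B3LYP-D3(BJ)/def2-SVP), the barrier in electronic energy above the complex of the two partners in the gas phase reads 20.6 kcal/mol at B3LYP-D3(BJ)/def2-SVP, 19.4 kcal/mol at B3LYP-D3(BJ)/6-31G(d), 27.3 kcal/mol at M06-2X/def2-TZVP, 20.2 kcal/mol at PBE0-D3(BJ)/def2-SVP and 24.7 kcal/mol at ωB97M-V/def2-TZVP. The blind forecast of 27.0 kcal/mol for the barrier in electronic energy above the complex of the two partners at ωB97M-V/def2-TZVP//B3LYP-D3(BJ)/def2-SVP in the gas phase proved 2.3 kcal/mol too high. The step closes with a reaction energy that comes to -68.2 kcal/mol in electronic energy between the minima at the two ends of the path at ωB97M-V/def2-TZVP//B3LYP-D3(BJ)/def2-SVP in the gas phase.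

The last question is the look of the saddle point. By bond order is meant the Wiberg bond order in the IAO basis, by charge the IAO charge, at B3LYP-D3(BJ)/def2-SVP. The forming bonds there show N8-C4 with a bond order of 0.25 at the transition state and N1-C9 with a bond order of 0.32. Inside the partners stand N7-N1 with a bond order of 2.11 and C4-C9 with a bond order of 2.45. The two forming bonds have made 22% of their change in bond order on average. The blind forecast that the transition state would be central does not hold: this is an early transition state.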